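`C[C:2]1=[N:6][C@H:7](c2ccc(Br)cc2)[CH2:3]1`

Across nine ring openings that differ in the group on C7, which quantity goes along with the barrier?

Take the 4-bromophenyl member as the drawn example: `C[C:2]1=[N:6][C@H:7](c2ccc(Br)cc2)[CH2:3]1>>C[C:2](/[N:6]=[CH:7]\c1ccc(Br)cc1)=[CH2:3]`. Each reactant is drawn as a four-membered ring. The ring holds C2, N6, C7 and C3, with a methyl group on C2 and the varied group on C7. In every member C3-C7 breaks, and the open chain of the product runs C3, C2, N6, C7. In the same step, C2-N6 drops to a single bond, while N6-C7 and C3-C2 each rise to a double bond.

What differs sits on C7, one end of the breaking bond. Seven members carry a six-membered ring bound to C7 through a ring carbon. Six of those rings are substituted phenyl rings, and the 4-pyridyl member has a nitrogen in the ring, as in `C[C:2]1=[N:6][C@@H:7](c2ccncc2)[CH2:3]1`. The 4-bromophenyl, 4-(trifluoromethyl)phenyl and 4-fluorophenyl members carry one group at the para position, the 3-chlorophenyl and 3,5-difluorophenyl members carry halogen at meta positions, and the pentafluorophenyl member has fluorine on all five free ring carbons. The phenoxy member, `C[C:2]1=[N:6][C@@H:7](Oc2ccccc2)[CH2:3]1`, has oxygen on C7, with the phenyl ring one atom out. The (trimethylsilyl)methyl member, `C[C:2]1=[N:6][C@@H:7](C[Si](C)(C)C)[CH2:3]1`, has a methylene carbon on C7, with silicon one atom out.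

How high are the barriers? Unless something else is named, an energy here is an electronic energy at ωB97M-V/def2-TZVP on geometries from B3LYP-D3(BJ)/def2-SVP in the gas phase and a barrier is counted from the minimum at the reactant end of the path. Among the rings with a para or meta halogen, the barrier in electronic energy above the minimum at the reactant end of the path at ωB97M-V/def2-TZVP//B3LYP-D3(BJ)/def2-SVP in the gas phase for the 4-bromophenyl member, 41.0 kcal/mol, and that for the 3-chlorophenyl member, 40.8 kcal/mol, are about the same. For the two rings with fluorine at both meta positions, the barrier in electronic energy above the minimum at the reactant end of the path at ωB97M-V/def2-TZVP//B3LYP-D3(BJ)/def2-SVP in the gas phase for the 3,5-difluorophenyl member, 41.0 kcal/mol, and that for the pentafluorophenyl member, 41.8 kcal/mol, are about the same. Setting the oxygen link beside a para-substituted ring, the barrier in electronic energy above the minimum at the reactant end of the path at ωB97M-V/def2-TZVP//B3LYP-D3(BJ)/def2-SVP in the gas phase for the phenoxy member, 41.2 kcal/mol, and that for the 4-(trifluoromethyl)phenyl member, 41.0 kcal/mol, are about the same. For the nitrogen ring and the silicon chain, the barrier in electronic energy above the minimum at the reactant end of the path at ωB97M-V/def2-TZVP//B3LYP-D3(BJ)/def2-SVP in the gas phase for the (trimethylsilyl)methyl member, 42.7 kcal/mol, is higher than that for the 4-pyridyl member, 40.6 kcal/mol. The remaining member comes in with a barrier for the 4-fluorophenyl member of 41.2 kcal/mol in electronic energy above the minimum at the reactant end of the path at ωB97M-V/def2-TZVP//B3LYP-D3(BJ)/def2-SVP in the gas phase. That leaves a range of 2.1 kcal/mol between the lowest and the highest value of the barrier in electronic energy above the minimum at the reactant end of the path at ωB97M-V/def2-TZVP//B3LYP-D3(BJ)/def2-SVP in the gas phase in the series.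

How far has the ring opened at the saddle point? Bond orders are Wiberg bond orders in the IAO basis and charges are IAO charges, at B3LYP-D3(BJ)/def2-SVP. The transition state is central in all nine members. For the oxygen link, C3-C7 has covered 50% of the way to its product bond order at the transition state of the phenoxy member; for the methylene link, C3-C7 has covered 47% of the way to its product bond order at the transition state of the (trimethylsilyl)methyl member. In the drawn example, C3-C7 has covered 48% of the way to its product bond order at the transition state of the 4-bromophenyl member.

What charge do the two ends of the breaking bond carry there? In rising order of the charge on C3 at the transition state: the phenoxy member, -0.42 e; the (trimethylsilyl)methyl member, -0.39 e; the 4-fluorophenyl member, -0.36 e, and the 3-chlorophenyl member, -0.35 e, and the 4-bromophenyl member, -0.35 e, and the 3,5-difluorophenyl member, -0.34 e, and the 4-(trifluoromethyl)phenyl member, -0.34 e, and the 4-pyridyl member, -0.34 e, and the pentafluorophenyl member, -0.34 e, about the same. The other end of the bond carries 0.24 e on C7 at the transition state of the phenoxy member, beside 0.08 e on C7 at the transition state of the (trimethylsilyl)methyl member.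

Now the reaction energies. The para-substituted rings give a reaction energy for the 4-bromophenyl member of 1.4 kcal/mol in electronic energy between the minima at the two ends of the path at ωB97M-V/def2-TZVP//B3LYP-D3(BJ)/def2-SVP in the gas phase, a reaction energy for the 4-(trifluoromethyl)phenyl member of 2.3 kcal/mol in electronic energy between the minima at the two ends of the path at ωB97M-V/def2-TZVP//B3LYP-D3(BJ)/def2-SVP in the gas phase and a reaction energy for the 4-fluorophenyl member of 0.9 kcal/mol in electronic energy between the minima at the two ends of the path at ωB97M-V/def2-TZVP//B3LYP-D3(BJ)/def2-SVP in the gas phase. The meta-substituted and fluorine-covered rings give a reaction energy for the 3-chlorophenyl member of 1.7 kcal/mol in electronic energy between the minima at the two ends of the path at ωB97M-V/def2-TZVP//B3LYP-D3(BJ)/def2-SVP in the gas phase, a reaction energy for the 3,5-difluorophenyl member of 2.3 kcal/mol in electronic energy between the minima at the two ends of the path at ωB97M-V/def2-TZVP//B3LYP-D3(BJ)/def2-SVP in the gas phase and a reaction energy for the pentafluorophenyl member of 1.6 kcal/mol in electronic energy between the minima at the two ends of the path at ωB97M-V/def2-TZVP//B3LYP-D3(BJ)/def2-SVP in the gas phase. The remaining three groups give a reaction energy for the 4-pyridyl member of 2.7 kcal/mol in electronic energy between the minima at the two ends of the path at ωB97M-V/def2-TZVP//B3LYP-D3(BJ)/def2-SVP in the gas phase, a reaction energy for the phenoxy member of -2.9 kcal/mol in electronic energy between the minima at the two ends of the path at ωB97M-V/def2-TZVP//B3LYP-D3(BJ)/def2-SVP in the gas phase and a reaction energy for the (trimethylsilyl)methyl member of -1.0 kcal/mol in electronic energy between the minima at the two ends of the path at ωB97M-V/def2-TZVP//B3LYP-D3(BJ)/def2-SVP in the gas phase.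

Does the reaction energy go along with the barrier here?

Among the nine members, in seven of the eight pairs that differ in both, the lower barrier in electronic energy above the minimum at the reactant end of the path at ωB97M-V/def2-TZVP//B3LYP-D3(BJ)/def2-SVP in the gas phase goes with the higher reaction energy between the minima at the two ends of the path, in the other one with the lower.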